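`CCC(=O)c1cn[c:8]([N:5]=[N+:7]=[N-:6])[n:1]c1`

An azide group sits on C8, a carbon of a six-membered ring with two ring nitrogens. Both of these nitrogens are bonded to C8, and one of them is N1. The azide chain runs from C8 through N5 and N7 to its end at N6. The ring carbon opposite C8 carries a propanoyl group.

What do the two sides of the step look like? The step as drawn is `CCC(=O)c1cn[c:8]([N:5]=[N+:7]=[N-:6])[n:1]c1>>CCC(=O)c1cn[c:8]2[n:5][n:7][n:6][n:1]2c1`. The step drawn here, read from left to right, is an azide-tetrazole ring closure.

Which bond is new? Reading the two sides, N1-N6 forms, and this joins the end of the azide chain to the ring nitrogen next to C8. The product has a five-membered ring of four nitrogens and one carbon, fused to the six-membered ring.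

Where does the geometry come from? The saddle point and the minima on both sides were optimised at B3LYP-D3(BJ)/def2-SVP in gas phase, and every other level here is a single point on those geometries. Unless something else is named, an energy here is an electronic energy at B3LYP-D3(BJ)/def2-SVP in the gas phase, and a barrier is counted from the reactant at its lowest located minimum. Two questions stay open: how far does the barrier differ from level to level, and what does each level give for the reaction energy?

Take the shifts in the barrier first, one name of level after another. The first of the other levels keeps the basis set of the geometry's own level. Set against B3LYP-D3(BJ)/def2-SVP, B3LYP/def2-SVP//B3LYP-D3(BJ)/def2-SVP raises the barrier, counted from the reactant at its lowest located minimum, by 1.1 kcal/mol, both in electronic energy in the gas phase. Two further levels carry a new name. Set against B3LYP-D3(BJ)/def2-SVP, M06-2X/6-311+G(d,p)//B3LYP-D3(BJ)/def2-SVP raises the barrier, counted from the reactant at its lowest located minimum, by 1.7 kcal/mol, both in electronic energy in the gas phase. With the other basis set under that name, set against B3LYP-D3(BJ)/def2-SVP, M06-2X/def2-TZVP//B3LYP-D3(BJ)/def2-SVP raises the barrier, counted from the reactant at its lowest located minimum, by 2.8 kcal/mol, both in electronic energy in the gas phase. The remaining two levels share a third name. Set against B3LYP-D3(BJ)/def2-SVP, PBE0-D3(BJ)/def2-SVP//B3LYP-D3(BJ)/def2-SVP moves the barrier, counted from the reactant at its lowest located minimum, by 0.4 kcal/mol, which counts as about the same, both in electronic energy in the gas phase. For the second of that pair, set against B3LYP-D3(BJ)/def2-SVP, PBE0-D3(BJ)/def2-TZVP//B3LYP-D3(BJ)/def2-SVP lowers the barrier, counted from the reactant at its lowest located minimum, by 1.1 kcal/mol, both in electronic energy in the gas phase.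

How high is the barrier itself at each of these levels? Here are the heights, in the same order of levels. Keeping the structures of the saddle point and of the minima on both sides as B3LYP-D3(BJ)/def2-SVP gave them, the barrier in electronic energy above the reactant at its lowest located minimum in the gas phase is 26.0 kcal/mol at B3LYP-D3(BJ)/def2-SVP, 27.0 kcal/mol at B3LYP/def2-SVP, 27.6 kcal/mol at M06-2X/6-311+G(d,p), 28.8 kcal/mol at M06-2X/def2-TZVP, 26.4 kcal/mol at PBE0-D3(BJ)/def2-SVP and 24.9 kcal/mol at PBE0-D3(BJ)/def2-TZVP.

What lies between the two sides of the step? For reactant and product, the calculation has a reaction energy of 6.9 kcal/mol in electronic energy between the separate, relaxed molecules of the two sides at B3LYP-D3(BJ)/def2-SVP in the gas phase. Beside it stands a reaction energy of 7.8 kcal/mol in electronic energy between the separate, relaxed molecules of the two sides at B3LYP/def2-SVP//B3LYP-D3(BJ)/def2-SVP in the gas phase. The next pair consists of a reaction energy of 3.7 kcal/mol in electronic energy between the separate, relaxed molecules of the two sides at M06-2X/6-311+G(d,p)//B3LYP-D3(BJ)/def2-SVP in the gas phase and a reaction energy of 3.9 kcal/mol in electronic energy between the separate, relaxed molecules of the two sides at M06-2X/def2-TZVP//B3LYP-D3(BJ)/def2-SVP in the gas phase. The remaining pair consists of a reaction energy of 2.8 kcal/mol in electronic energy between the separate, relaxed molecules of the two sides at PBE0-D3(BJ)/def2-SVP//B3LYP-D3(BJ)/def2-SVP in the gas phase and a reaction energy of 1.4 kcal/mol in electronic energy between the separate, relaxed molecules of the two sides at PBE0-D3(BJ)/def2-TZVP//B3LYP-D3(BJ)/def2-SVP in the gas phase.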